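The forecaster could see two drawings and the bonds that change between them; it had no geometry, no energy and no frequency. The open chain is `O/[CH:4]=[CH:3]\[C:7](O)=[CH:5]/[NH2:8]` and the ring compound is `[H]/[N:8]=[CH:5]/[C:7]1(O)[CH:4](O)[CH2:3]1`.

What can be read off the drawings? H8 sits on N8 in the chain and on C3 in the ring compound. The N8-H8 bond breaks and the C3-H8 bond forms. C7 carries a hydroxyl group and is joined to both C3 and C5. The C7-C4 bond forms, so C7, C4 and C3 make up a three-membered ring. C4 carries the other hydroxyl group. N8-C5 rises to a double bond, while C7-C5 drops to a single bond and C4-C3 drops to a single bond.

How did the reasoning run from there? The forecaster pictured the hydrogen shift and the ring closure as one motion. It reasoned, mistakenly, that the nitrogen lone pair would make C3 a fair place for H8 to land; in the open chain that lone pair enriches C7 and C4, not C3. It thought that the two hydroxyl groups would help the new saturated carbons only somewhat. The forecaster judged the making of a small ring from an open conjugated chain to be the main cost, and it expected the lost conjugation between the two carbon-carbon double bonds to add to that cost. On the climb it therefore expected a high value. The forecaster argued that the saddle point would already have to pay for the ring closure, so it expected a late one. It pictured C3-H8 as largely made though still stretched, and it pictured C7-C4 as only partly made.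

How long are the two new bonds at the saddle point? The reacting atoms there form a ring of six atoms, and the optimised structure has C3-H8 measuring 1.81 Å at the transition state. The forecast of 1.45 Å for C3-H8 came out 0.36 Å too short. Across the closing ring the calculation finds C7-C4 measuring 1.60 Å. For this carbon-carbon distance, the forecast of 2.05 Å for C7-C4 came out 0.45 Å too long.

How high is the climb? As a convention, energies are given in electronic energy at ωB97M-V/def2-TZVP//B3LYP-D3(BJ)/def2-SVP in the gas phase, unless something else is named, and a barrier is counted from the minimum at the reactant end of the path. The path leads over a barrier in electronic energy above the minimum at the reactant end of the path at ωB97M-V/def2-TZVP//B3LYP-D3(BJ)/def2-SVP in the gas phase that comes to 65.2 kcal/mol. The blind forecast of 52.0 kcal/mol for the barrier in electronic energy above the minimum at the reactant end of the path at ωB97M-V/def2-TZVP//B3LYP-D3(BJ)/def2-SVP in the gas phase came out 13.2 kcal/mol too low.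

How far have the bonds come at that point? A word on the measures: the charges are IAO charges and the bond orders are of Wiberg's kind, in the IAO basis, at B3LYP-D3(BJ)/def2-SVP. For the hydrogen's new bond, C3-H8 stands at 25% of its change in bond order at the transition state, and for the ring bond, C7-C4 stands at 86% of its change in bond order. For the bond that H8 leaves, N8-H8 stands at 28% of its change in bond order. Over all of them, the three forming and breaking bonds have made 46% of their change in bond order on average. On where the saddle point lies along the path, the blind forecast that the transition state would be late does not hold: the saddle point is central.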